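`CC(=O)OC[C:4](=O)[C:7]1(C)[CH:8]=[CH:9][CH:6]=[CH:1]1`

Notes on the acyl-bearing cyclopentadiene, for later use. Start at C7: this ring carbon carries a methyl group and the acyl carbon C4, and its ring neighbours are C8 and C1. C4 is a ketone carbon. Its other substituent is a methylene group bearing an acetate ester. C8 and C1 each carry one hydrogen, and C8 is double-bonded to C9, C1 to C6. The ring has five carbons.

The reaction as drawn: `CC(=O)OC[C:4](=O)[C:7]1(C)[CH:8]=[CH:9][CH:6]=[CH:1]1>>CC(=O)OC[C:4](=O)[C@@H:8]1[C:7](C)=[CH:1][CH:6]=[CH:9]1`

The step drawn here, read from left to right, is a [1,5]-sigmatropic shift of an acyl group around a cyclopentadiene ring.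

Reading the two sides against each other: C4-C8 forms and C4-C7 breaks. The methyl group stays on C7, and C8 ends up with C4 and its hydrogen. In the ring, C7-C1 rises to a double bond and C9-C6 rises to a double bond, while C8-C9 drops to a single bond and C6-C1 drops to a single bond.

Open points for this step: how high is the saddle point, what happens to that number as the kind of energy changes, and from where is it counted?

Convention for these notes: the level is ωB97M-V/def2-TZVP//B3LYP-D3(BJ)/def2-SVP in the gas phase, the energies are given in electronic energy and a barrier is counted from the reactant at its lowest located minimum, unless something else is named.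

The calculation places the saddle point at a barrier of 23.6 kcal/mol in electronic energy above the reactant at its lowest located minimum at ωB97M-V/def2-TZVP//B3LYP-D3(BJ)/def2-SVP in the gas phase. Zero-point energy comes in next, and the step shows a barrier of 22.5 kcal/mol in electronic energy with zero-point energy above the reactant at its lowest located minimum at ωB97M-V/def2-TZVP//B3LYP-D3(BJ)/def2-SVP in the gas phase. Thermal terms then lead to a barrier of 22.4 kcal/mol in enthalpy above the reactant at its lowest located minimum at ωB97M-V/def2-TZVP//B3LYP-D3(BJ)/def2-SVP in the gas phase.

The free energy of activation is the difference in Gibbs energy between the saddle point and the starting minimum. For this step the computed value is a barrier of 22.8 kcal/mol in free energy (harmonic, 1 atm) above the reactant at its lowest located minimum at ωB97M-V/def2-TZVP//B3LYP-D3(BJ)/def2-SVP in the gas phase. On the geometry side of the calculation, the barrier, counted from the reactant at its lowest located minimum, moves by 0.8 kcal/mol when free energy (harmonic, 1 atm) takes the place of electronic energy at B3LYP-D3(BJ)/def2-SVP in the gas phase: the two values count as about the same.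

Next switch, the treatment of the low modes: here the step has a barrier of 22.7 kcal/mol in free energy (low modes after Grimme, 1 atm) above the reactant at its lowest located minimum at ωB97M-V/def2-TZVP//B3LYP-D3(BJ)/def2-SVP in the gas phase.

Then the standard state. The harmonic treatment comes to a barrier of 22.8 kcal/mol in free energy (harmonic, 1 M) above the reactant at its lowest located minimum at ωB97M-V/def2-TZVP//B3LYP-D3(BJ)/def2-SVP in the gas phase. The Grimme treatment comes to a barrier of 22.7 kcal/mol in free energy (low modes after Grimme, 1 M) above the reactant at its lowest located minimum at ωB97M-V/def2-TZVP//B3LYP-D3(BJ)/def2-SVP in the gas phase.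

Now the starting point of the count, back in electronic energy. The end of the path offers a zero of its own, and from it the step has a barrier of 23.6 kcal/mol in electronic energy above the minimum at the reactant end of the path at ωB97M-V/def2-TZVP//B3LYP-D3(BJ)/def2-SVP in the gas phase.

Where does the step lead?

The step has a -2.9 kcal/mol reaction energy in electronic energy between the minima at the two ends of the path at ωB97M-V/def2-TZVP//B3LYP-D3(BJ)/def2-SVP in the gas phase.

The path also shows a -4.2 kcal/mol reaction energy in electronic energy between the minima at the two ends of the path at B3LYP-D3(BJ)/def2-SVP in the gas phase.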